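`N#C[C@H:2]1[C:5](=O)[CH:9]=[C:1]1c1ccco1`

What can be read off the drawing, and nothing more? The reactant has a four-membered ring, and a furan ring is attached to it as a substituent. Within the four-membered ring, C2 carries a cyano group and one hydrogen, C5 is a carbonyl carbon with its oxygen, C9 carries one hydrogen, and C1 carries the furan ring. C1 and C9 share the double bond of that ring. The carbonyl carbon C5 thus has C2 on one side and C9 on the other, and the cyano group sits on the atom that joins C5 to C1.

The step as drawn is `N#C[C@H:2]1[C:5](=O)[CH:9]=[C:1]1c1ccco1>>N#C/[CH:2]=[C:1](/c1ccco1)[CH:9]=[C:5]=O`. The step drawn here, read from left to right, is an electrocyclic ring opening of a cyclobutenone to a vinylketene.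

Now set the two sides against each other. One bond breaks, C5-C2, and the ring is open. C1-C2 rises to a double bond. C5-C9 rises to a double bond, which leaves C5 doubly bonded to both C9 and its oxygen. C9-C1 drops to a single bond. The cyano group stays on C2 and the furan ring stays on C1. That makes four bonds in play, and the drawing alone puts no price on any of this. A sceptic wants three things settled. How high is the barrier? Where on the path does the transition state lie? And how do the two ends of the path compare in energy?

These questions need a common footing. The level is B3LYP-D3(BJ)/def2-SVP in the gas phase and the energies are given in electronic energy, unless something else is named; a barrier is counted from the minimum at the reactant end of the path. The bond orders are of Wiberg's kind, in the IAO basis.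

Take C5-C2, the bond drawn as breaking. What are its length and its bond order on the climb, and what is the energy there? In the calculation, at 28% of the stretch of the path in which the bonds change the electronic energy at B3LYP-D3(BJ)/def2-SVP in the gas phase is 14.8 kcal/mol above the minimum at the reactant end of the path, with C5-C2 at 1.89 Å (bond order 0.64).

Next to inspect is the top of the path. Where does it lie along that same stretch? On the computed path, the transition state lies at 57% of the stretch of the path in which the bonds change. Judged by how far the bond changes have come, the transition state is late.

How high is that point? The computed saddle point has a barrier of 20.7 kcal/mol in electronic energy above the minimum at the reactant end of the path at B3LYP-D3(BJ)/def2-SVP in the gas phase. Beside it stands a barrier of 23.5 kcal/mol in electronic energy above the minimum at the reactant end of the path at ωB97M-V/def2-TZVP//B3LYP-D3(BJ)/def2-SVP in the gas phase.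

Does the path hold a resting point anywhere between its two ends? The path has a single stage.

The last place to inspect lies beyond the top. How long is C5-C2 there, and what bond order remains? Along the computed path, at 73% of the stretch of the path in which the bonds change the electronic energy at B3LYP-D3(BJ)/def2-SVP in the gas phase is 18.5 kcal/mol above the minimum at the reactant end of the path, with C5-C2 at 2.32 Å (bond order 0.22). At 73% of that stretch the path is not yet at its end: the energy there lies 25.5 kcal/mol above the minimum at the product end of the path. The step has a reaction energy of -7.0 kcal/mol in electronic energy between the minima at the two ends of the path at B3LYP-D3(BJ)/def2-SVP in the gas phase.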